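`c1ccc([C:8]2=[C:9](C3OCCO3)[C:5](=[O:6])[C:10](=[O:7])[O:3]2)cc1>>[O+:7]#[C-:10].c1ccc([C:8](=[O:3])[C:9](C2OCCO2)=[C:5]=[O:6])cc1`

`F[C:9]1=[C:8](c2ccccc2)[O:3][C:10](=[O:7])[C:5]1=[O:6]>>[O+:7]#[C-:10].F[C:9]([C:8](c1ccccc1)=[O:3])=[C:5]=[O:6]`

As drawn, from left to right, either reaction is a loss of carbon monoxide from a furan-2,3-dione to an alpha-oxoketene.

The one thing that differs between the two structures is the group on C9: the 1,3-dioxolan-2-yl member carries a 1,3-dioxolan-2-yl group there, the fluoro member a single fluorine atom. That 1,3-dioxolan-2-yl group is a five-membered ring of three carbons and two oxygens, attached through the carbon that stands between the two oxygens. Everything else is shared. Each starting material is built on a five-membered ring of one oxygen and four carbons, with a phenyl group on one ring carbon and two carbonyl groups side by side. Going round the ring, O3 is bonded to C8, which bears the phenyl group. C8 is double-bonded to C9, and C9 is bonded to the ketone carbon C5, which carries O6. C5 is bonded to C10, the ester carbonyl carbon, which carries O7 and is joined to O3.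

In both reactions O3-C10 and C10-C5 break, and C10 departs with O7 as carbon monoxide. O3-C8 rises to a double bond, C9-C8 drops to a single bond, C5-C9 rises to a double bond, and C10-O7 rises to a triple bond. The changed group stands on C9, which is at neither end of a breaking bond; C9 is directly next to C5, an end of C10-C5. The second product is the open-chain ketene: C5 is the ketene carbon, bonded to O6 and C9, and C8 is now a ketone carbon bearing the phenyl group.

Either member's barrier starts from the reactant at its lowest located minimum; which barrier is the lower is said only for gaps over 1.0 kcal/mol; the geometries come from B3LYP-D3(BJ)/def2-SVP for both levels; the kind of energy and the medium stay the same throughout: electronic energy, in the gas phase.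

The 1,3-dioxolan-2-yl member comes to a barrier of 32.4 kcal/mol at B3LYP-D3(BJ)/def2-SVP, the fluoro member to one of 36.3 kcal/mol: the 1,3-dioxolan-2-yl member has the lower one, by 3.9 kcal/mol.

The 1,3-dioxolan-2-yl member's barrier stands at 28.6 kcal/mol and the fluoro member's at 32.5 kcal/mol at B3LYP-D3(BJ)/def2-TZVP, a gap of 3.9 kcal/mol with the 1,3-dioxolan-2-yl member as the lower.

Going from B3LYP-D3(BJ)/def2-SVP to B3LYP-D3(BJ)/def2-TZVP, the barrier of the 1,3-dioxolan-2-yl member moves by -3.8 kcal/mol, that of the fluoro member by -3.8 kcal/mol: taken as the fluoro member's barrier less the 1,3-dioxolan-2-yl member's, the gap is +3.9 kcal/mol before the change and after, no move to the tenth.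

With 345 pairs of 238 reactions of this class counted, a barrier's move has a median size of 3.4 kcal/mol, a gap's move one of 0.2 kcal/mol, and eight of ten gaps move by no more than 0.7 kcal/mol; among the 196 pairs with a called gap at B3LYP-D3(BJ)/def2-SVP the order is the same at B3LYP-D3(BJ)/def2-TZVP for 179, the other way round for none and too close to call for 17; this pair is among those counted.

If a further pair of this class is in question, the estimate of the gap at B3LYP-D3(BJ)/def2-TZVP is the gap at B3LYP-D3(BJ)/def2-SVP, to within 0.7 kcal/mol in eight cases of ten; the barriers themselves move at least twice as far: 3.4 kcal/mol in the median against 0.2 kcal/mol; the 0.7 kcal/mol comes from the spread of the gaps' moves and holds nothing of the error of either level.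

Here the gap moves by 0.0 kcal/mol and so lies within the 0.7 kcal/mol that eight of ten keep; the pair's order holds: the 1,3-dioxolan-2-yl member has the lower barrier at B3LYP-D3(BJ)/def2-SVP and at B3LYP-D3(BJ)/def2-TZVP.

How often such an estimate holds was counted on some computed cases of the class; for further cases it may hold less often.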